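`[CH:6]#[N+:3][NH-:5].CC(C)(C)/[CH:7]=[CH:4]/[N+](=O)[O-]`

Two bonds have to be made in this cycloaddition, C6-C7 and N5-C4, and no bond of either partner is broken outright. The three-atom partner is `[CH:6]#[N+:3][NH-:5]`, in which C6 is drawn with a triple bond to the positively charged N3, and N3 carries the negatively charged N5 by a single bond. The two-atom partner is `CC(C)(C)/[CH:7]=[CH:4]/[N+](=O)[O-]`, an alkene with the tert-butyl group on C7 and the nitro group on C4. In the product, `CC(C)(C)[C@H:7]1[CH:6]=[N:3][NH:5][C@@H:4]1[N+](=O)[O-]`, the carbon end of the three-atom unit is attached to the carbon that bears the tert-butyl group, and the nitrogen end is attached to the carbon that bears the nitro group. The ring so drawn has five members. C6-N3 drops to a double bond. C7-C4 drops to a single bond. The formal charges on N3 and N5 are gone in the product.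

The drawn structures fix the connectivity and leave the course of the reaction open. Where along the path does the transition state lie? How long are the two new bonds there, and how high is the energy at that point? Does the path pass through any intermediate stage? How close to their final values are the two bonds at the product end?

Two conventions are needed for what comes next. As to the energies, the level is B3LYP-D3(BJ)/def2-SVP in the gas phase and the energies are given in electronic energy, unless something else is named; a barrier is counted from the complex of the two partners. As to the bonding, the bond orders are of Wiberg's kind, in the IAO basis.

At the saddle point the reacting atoms C6, N3, N5, C4 and C7 form a ring of five atoms. On its position the calculation is explicit: the transition state lies at 35% of the stretch of the path in which the bonds change, and judged by how far the bond changes have come, the transition state is early. The quantities to inspect at that place are the two separations across the closing ring and the bond orders that belong to them. In the computed path, at 35% of the stretch of the path in which the bonds change the electronic energy at B3LYP-D3(BJ)/def2-SVP in the gas phase is 10.4 kcal/mol above the complex of the two partners, with C6-C7 at 2.24 Å (bond order 0.31), N5-C4 at 2.46 Å (0.19). This point is the top of the profile, which the calculation gives as a barrier of 10.4 kcal/mol in electronic energy above the complex of the two partners at B3LYP-D3(BJ)/def2-SVP in the gas phase. A single-point energy on the same geometries yields a barrier of 11.0 kcal/mol in electronic energy above the complex of the two partners at ωB97M-V/def2-TZVP//B3LYP-D3(BJ)/def2-SVP in the gas phase.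

The question of an intermediate stage is answered directly: the path runs in one stage. For each new bond the calculation also locates the place at which its change is at the midpoint. For the carbon-carbon bond, C6-C7 is half changed at 45% of the stretch of the path in which the bonds change. For the nitrogen-carbon bond, N5-C4 is half changed at 61% of that stretch. These two positions are all that is shown on the timing of the two bonds, and no further reading is offered.

What remains is the product end of the path, where the ring atoms can be compared with the single bonds drawn in the product structure. There the things to look at are again the two lengths, the two bond orders and the energy relative to the starting complex: at 98% of the stretch of the path in which the bonds change the electronic energy at B3LYP-D3(BJ)/def2-SVP in the gas phase is 46.3 kcal/mol below the complex of the two partners, with C6-C7 at 1.54 Å (bond order 0.98), N5-C4 at 1.56 Å (0.94).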